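What sits on the reacting atoms of `Fc1ccccc1[C@@H:3]1[CH:9]=[CH:7][CH2:1]1>>Fc1ccccc1/[CH:3]=[CH:9]\[CH:7]=[CH2:1]`? C3 bears a hydrogen and an aryl group, a benzene ring with a fluorine on the carbon next to the point of attachment. C1 is a methylene end with two hydrogens and no other group. C9 and C7 bear one hydrogen each, and the double bond of the reactant joins them. The fluorine stands on the aryl group, outside the labelled atoms, which are all carbon.

How are these carbons linked? The reactant is a cyclobutene, a four-membered carbon ring with one double bond. C3 is bonded to C9 and to C1, and C7 is bonded to C9 and to C1. The aryl group is attached to the ring at C3 alone, and C3 is the one stereocentre of the reactant as drawn.

What does the product look like? It is an open chain, a diene, with its carbons in the row C3, C9, C7, C1. The aryl group stands on one end of that chain, and the methylene group is the other end. Across C3-C9 the aryl group and C7 are drawn on the same side. C3 keeps its hydrogen and its aryl group, and C1 keeps both its hydrogens, so no hydrogen changes place.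

Which bonds change between the two structures? C3-C1 breaks, and it is the one bond lost in this step. No bond forms between atoms that were apart. C3-C9 rises to a double bond. C7-C1 rises to a double bond. C9-C7 drops to a single bond. Drawn side by side, the one double bond of the ring gives way to two double bonds in the chain, and C3 ceases to be a stereocentre.

How high is the saddle point between the ring and the chain? Each number in a solvent rests on single points at the gas-phase geometries, in electronic energy at B3LYP-D3(BJ)/def2-SVP, and is set against the gas phase; the barrier is counted from the minimum at the reactant end of the path; up to 0.5 kcal/mol counts as about the same. The calculation finds a barrier of 35.4 kcal/mol in the gas phase for this ring opening.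

In the conductor-like model acetonitrile lowers the barrier by 0.1 kcal/mol and toluene lowers it by 0.1 kcal/mol: both count as about the same as in the gas phase. In SMD acetonitrile raises the barrier by 0.4 kcal/mol and toluene raises it by 0.6 kcal/mol: the first counts as about the same as in the gas phase. The two continuum models part most for toluene: SMD gives a barrier 0.7 kcal/mol higher than the conductor-like model.

Charges are IAO charges. The labelled atoms are C3, which bears the aryl group, C9 and C7, the two doubly bonded carbons of the reactant, and C1, the methylene end; at them C3-C1 breaks, C3-C9 and C7-C1 rise to double bonds, and C9-C7 drops to a single bond. At the transition state the labelled atoms bear about as much charge, signs aside, as at the reactant end of the path. Of every 100 steps computed alike whose labelled atoms bear about as much charge, signs aside, at the transition state, acetonitrile in the conductor-like model lowers the barrier in 48, leaves it about the same in 35 and raises it in 17: this step is one of the 35 with about the same barrier; in SMD acetonitrile leaves this step's barrier about the same.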